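`Clc1ccc([C@@H:6]2[CH:9]=[CH:5][CH2:7][N:3]=[N:2]2)cc1>>Clc1ccc(/[CH:6]=[CH:9]\[CH:5]=[CH2:7])cc1.[N:3]#[N:2]`

`C[C@H:6]1[CH:9]=[CH:5][CH2:7][N:3]=[N:2]1>>C/[CH:6]=[CH:9]\[CH:5]=[CH2:7].[N:3]#[N:2]`

Taken from left to right as drawn, each of the two reactions is a retro-Diels-Alder loss of dinitrogen from a 3,6-dihydropyridazine to a diene.

Both reactions share one set of reacting atoms and one set of bond changes. Each left-hand side is a single molecule built on a six-membered ring with two adjacent nitrogen atoms. Around that ring, C6 is bonded to N2, N2 to N3 by a double bond, N3 to C7, C7 to C5, C5 to C9 by a double bond, and C9 back to C6. Each right-hand side is two molecules: an open-chain diene with the carbon chain C6, C9, C5, C7, and dinitrogen, made of N3 and N2. The bonds C6-N2 and C7-N3 break, so the ring is gone. C6-C9 and C5-C7 each rise to a double bond, C9-C5 drops to a single bond, and N3-N2 rises to a triple bond. The one group that is changed is the substituent on C6: the 4-chlorophenyl member carries a 4-chlorophenyl group there, the methyl member a methyl group. On the left-hand side this group sits directly on C6, an atom whose bond to N2 breaks. On the right-hand side it stands on the same atom, now a terminal carbon of the diene. In the 4-chlorophenyl member the chlorine atom stands on the benzene ring, opposite the carbon bonded to C6.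

Either member's reaction energy is a difference between the separate, relaxed molecules of the two sides: right-hand side less left-hand side; a difference of 1.0 kcal/mol or less is too close to call; above that, the lower reaction energy is the more negative or less positive one; in the solvent model no structure is relaxed again: reactants and products stand as optimised in the gas phase; only the medium changes; the reaction energies stay electronic and at B3LYP-D3(BJ)/def2-SVP. Taken in the gas phase, the reaction energy is -35.0 kcal/mol in the 4-chlorophenyl member's case and -33.0 kcal/mol in the methyl member's: a difference of 2.0 kcal/mol, and the 4-chlorophenyl member lies lower. The reaction energies in a conductor-like polarizable continuum model of toluene are -33.5 kcal/mol (the 4-chlorophenyl member) and -31.2 kcal/mol (the methyl member), so that the 4-chlorophenyl member lies 2.3 kcal/mol lower. On paper, the methyl member's reaction forwards and the 4-chlorophenyl member's backwards add up to an exchange, whose energy is the methyl member's reaction energy less the 4-chlorophenyl member's. Putting the conductor-like model of toluene in place of the gas phase shifts the 4-chlorophenyl member's reaction energy by +1.5 kcal/mol and the methyl member's by +1.8 kcal/mol; with its sign, the difference is +2.0 kcal/mol before and +2.3 kcal/mol after the change, 0.3 kcal/mol apart. For this class the count runs over 315 pairs, which draw on 253 reactions: 0.2 kcal/mol is the median size of a difference's change, 1.7 kcal/mol that of a reaction energy's shift; in eight pairs out of ten the change is 0.4 kcal/mol or less; for the 240 pairs that can be ranked in the gas phase, the ranking in the conductor-like model of toluene is the same in 233, reversed in none and too close to call in 7; this pair was itself counted for the class. For one more pair from the class, take the difference as it stands in the gas phase and use that value in the conductor-like model of toluene: eight pairs out of ten stay within 0.4 kcal/mol; in 233 of the 240 ranked pairs the lower member stays the same; a difference changes by 0.2 kcal/mol in the median, a reaction energy on its own shifts by 1.7 kcal/mol: at least twice as much; whether the continuum model is right in itself, these counts do not say. Carried over unchanged, this pair's difference would be off by 0.3 kcal/mol, within the 0.4 kcal/mol allowed; the 4-chlorophenyl member stays the lower member, in the gas phase and in the conductor-like model of toluene.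

How often such an estimate holds was counted on some computed cases of the class; for further cases it may hold less often.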